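The forecaster thought of a molecule turning into itself on seeing `COc1ccccc1[C:9]([CH2:2][CH2:3][CH:5]=[CH2:1])=[CH2:6]>>COc1ccccc1[C:9](=[CH2:2])[CH2:6][CH2:1][CH:5]=[CH2:3]`.

The step drawn here, read from left to right, is a Cope rearrangement. The molecules on the two sides of this step are the same, though atoms have changed places: the step is degenerate.

What does the drawing ask of the bonds? C3-C2 breaks and C1-C6 forms. C1-C5 drops to a single bond and C9-C6 drops to a single bond, while C5-C3 rises to a double bond and C2-C9 rises to a double bond. C9 is joined to C2 and C6 in both structures, and it carries the ring with the methoxy group beside the point of attachment.

Where should the transition state sit between its two ends? The forecaster reasoned that symmetry should place it centrally on the path. It concluded that C1-C6 and C3-C2 should share one length at that point.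

How tight should those two partial bonds be? The forecaster pictured C9 as one of the two central carbons of the six-atom array. It argued that these carbons should carry the most diradical-like character at the saddle point. It reasoned that the aryl ring on C9 should stabilize such a centre. It expected a pull toward a compact transition state, with partial bonds shorter than in the bare hexadiene. The methoxy group was thought to add only a little.

How high should the climb be? The forecaster mistakenly assumed the reactant to be an ordinary diene, with the aryl ring stabilizing the transition state alone, though the ring is already conjugated with the C9-C6 double bond in the reactant. It expected a barrier under that of the bare hexadiene. That estimate would also count the conformational freedom lost in an ordered transition state.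

What does the saddle point look like in the calculation? The reacting atoms form a ring of six atoms, and the shape of the transition state is a chair.

How long is the new bond there? The product end of the path carries C1-C6 measuring 1.54 Å at the product end of the path, and the optimised saddle point carries C1-C6 measuring 1.82 Å at the transition state. The forecast of 1.92 Å for C1-C6 is 0.10 Å longer than the calculated value and counts as a hit.

And the bond that is lost? The path opens with C3-C2 measuring 1.54 Å at the reactant end of the path, and the saddle point has C3-C2 measuring 1.81 Å at the transition state. The forecast of 1.92 Å for C3-C2 is 0.11 Å longer than the calculated value and counts as a hit. C1-C6 at the transition state, 1.82 Å, and C3-C2, 1.81 Å, are about the same.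

How far have the bonds come at that point? Bond orders are Wiberg bond orders in the IAO basis and charges are IAO charges, at B3LYP-D3(BJ)/def2-SVP. The saddle point holds a bond order of 0.66 for C1-C6 at the transition state and a bond order of 0.66 for C3-C2. The two remaining bonds at C5 carry a bond order of 1.32 for C5-C3 and a bond order of 1.33 for C1-C5. Those at C9 carry a bond order of 1.27 for C2-C9 and a bond order of 1.28 for C9-C6. In terms of progress, C1-C6 has made 66% of its change in bond order, and C3-C2 has made 33% of its change in bond order. The two forming and breaking bonds have made 50% of their change in bond order on average. The blind forecast that the transition state would be central holds: the transition state is central.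

How do the two partial bonds run along the path? Along the path C1-C6 changes before C3-C2. At the transition state, C1-C6 is further along than C3-C2. The saddle point has a synchronicity of 0.66 at the transition state. The path has a single stage.

What of the charges on the four carbons at the two partial bonds? The reactant end of the path has a charge of -0.30 e on C1 at the reactant end of the path and a charge of -0.31 e on C6. The saddle point has a charge of -0.24 e on C1 at the transition state and a charge of -0.24 e on C6. At C3 and C2, the reactant end has a charge of -0.23 e on C3 at the reactant end of the path and a charge of -0.23 e on C2. The saddle point has a charge of -0.24 e on C3 at the transition state and a charge of -0.24 e on C2.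

What remains is the energy. Here the level is ωB97M-V/def2-TZVP//B3LYP-D3(BJ)/def2-SVP in the gas phase, energies are told in free energy (low modes after Grimme, 1 atm) and a barrier is measured from the reactant at its lowest located minimum, save where something else is named. The two sides of the step are separated by a reaction energy of 0.0 kcal/mol at ωB97M-V/def2-TZVP//B3LYP-D3(BJ)/def2-SVP in the gas phase, in free energy (low modes after Grimme, 1 atm), between the reactant and the product, each at its lowest located minimum. The climb to the saddle point comes out as a barrier of 39.8 kcal/mol at ωB97M-V/def2-TZVP//B3LYP-D3(BJ)/def2-SVP in the gas phase, in free energy (low modes after Grimme, 1 atm), above the reactant at its lowest located minimum. The blind forecast of 30.5 kcal/mol for the barrier in free energy (low modes after Grimme, 1 atm) above the reactant at its lowest located minimum at ωB97M-V/def2-TZVP//B3LYP-D3(BJ)/def2-SVP in the gas phase lies 9.3 kcal/mol under the calculated value.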